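What changes in this step, atom by atom, and what sits on the atoms that react?

Begin with the left side of the drawing. In the carbene `[F:5][C:9][F:1]`, C9 bears two fluorines, F5 and F1, and has no further partner. In the alkyne `CC(C)(CC#N)[C:2]#[CH:3]`, C3 and C2 are joined by a triple bond; C3 is the terminal carbon and bears one hydrogen, and C2 bears a carbon that holds two methyl groups. That same carbon also holds a methylene group, and the cyano group hangs on this methylene. The right side is `CC(C)(CC#N)[C:2]1=[CH:3][C@@:9]1([F:5])[F:1]`.

The step drawn here, read from left to right, is an addition of a singlet carbene to an alkyne (a cyclopropene forms).

Now compare the two sides bond by bond. Two bonds form, C9-C3 and C9-C2, and both end on the former carbene carbon. No bond breaks. C3-C2 drops to a double bond. The ring of the product has three members: C2, C3 and C9. C9 now carries four bonds, two to fluorine and two to ring carbons.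

One set of geometries, optimised at B3LYP-D3(BJ)/def2-SVP, serves both levels; a reaction energy is the difference between the separate, relaxed molecules of the two sides; the energies are electronic, in the gas phase.

This step's reaction energy reads -57.1 kcal/mol at B3LYP-D3(BJ)/def2-SVP and -50.3 kcal/mol at ωB97M-V/def2-TZVP; that is a shift of +6.8 kcal/mol.

Within the class, over 239 counted steps, the shift has a median of +6.1 kcal/mol, eight of ten from +5.0 kcal/mol to +7.3 kcal/mol; among those counted, this step lies inside that span.

For a further step of this class, the estimate of the reaction energy at ωB97M-V/def2-TZVP is the value at B3LYP-D3(BJ)/def2-SVP plus 6.1 kcal/mol; the margin is 1.2 kcal/mol, that span's farthest reach from its median; it is the shift's spread that the margin measures: how near either level comes to the true value is another matter.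

For this step the rule yields -57.1 kcal/mol plus 6.1 kcal/mol, that is -51.0 kcal/mol; the calculation at ωB97M-V/def2-TZVP has -50.3 kcal/mol, 0.7 kcal/mol away, inside the margin.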